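`CC(C)C[C:1]1=[CH:9][CH:4]=[CH:3][CH2:5][S:8](=O)(=O)[CH2:6]1`

Start with what you can read off the drawing. S8 carries two oxygens and sits in a seven-membered ring between two methylene carbons, C5 and C6. C6 is bonded to C1, which bears an isobutyl group, and C5 is bonded to C3. Between them run C1, C9, C4 and C3, with two double bonds drawn in the ring. Here is the step as drawn: `CC(C)C[C:1]1=[CH:9][CH:4]=[CH:3][CH2:5][S:8](=O)(=O)[CH2:6]1>>CC(C)C[C:1](/[CH:9]=[CH:4]\[CH:3]=[CH2:5])=[CH2:6].O=[S:8]=O`.

As drawn, from left to right, this step is a cheletropic loss of sulfur dioxide from a 2,7-dihydrothiepine 1,1-dioxide to a hexa-1,3,5-triene whose middle double bond is cis along the chain.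

Which bonds have to change? C5-S8 and C6-S8 break, so two bonds to sulfur are lost. C5-C3, C4-C9 and C1-C6 each rise to a double bond, and C3-C4 and C9-C1 each drop to a single bond.

How high would you put the barrier? The forecaster reasoned that the carbon framework would supply six electrons. The forecaster pictured the two methylene ends twisting in the same sense. It judged that the seven-membered ring should reach that twisted arrangement with ease. It also thought the two carbon-sulfur bonds would be weak and polarized. The isobutyl group was expected to do little to the barrier.

And the overall energy? The forecaster reasoned that two carbon-sulfur bonds would be traded for two carbon-carbon pi bonds (a miscount, as the net gain is only one) and the strong sulfur-oxygen bonds of sulfur dioxide. It thought the conjugated triene should help, but that the lost sigma bonds should still leave the electronic energy uphill.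

Now fix your ground rules: unless something else is named, an energy here is an electronic energy at ωB97M-V/def2-TZVP on geometries from B3LYP-D3(BJ)/def2-SVP in the gas phase, and a barrier is counted from the reactant at its lowest located minimum. On that footing, the calculation arrives at a barrier in electronic energy above the reactant at its lowest located minimum at ωB97M-V/def2-TZVP//B3LYP-D3(BJ)/def2-SVP in the gas phase that comes to 38.0 kcal/mol. As for the height of this saddle point, the blind forecast of 28.0 kcal/mol for the barrier in electronic energy above the reactant at its lowest located minimum at ωB97M-V/def2-TZVP//B3LYP-D3(BJ)/def2-SVP in the gas phase lies 10.0 kcal/mol under the calculated value.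

What happens if you keep the geometries and change only the method? The barrier in electronic energy above the reactant at its lowest located minimum in the gas phase, always with the saddle point and the minima on both sides as optimised at B3LYP-D3(BJ)/def2-SVP, comes to 21.0 kcal/mol at B3LYP-D3(BJ)/def2-SVP, 31.8 kcal/mol at M06-2X/6-311+G(d,p), 29.6 kcal/mol at PBE0-D3(BJ)/def2-SVP and 38.0 kcal/mol at ωB97M-V/def2-TZVP. Take the shifts one at a time. Set against B3LYP-D3(BJ)/def2-SVP, M06-2X/6-311+G(d,p)//B3LYP-D3(BJ)/def2-SVP raises the barrier, counted from the reactant at its lowest located minimum, by 10.8 kcal/mol, both in electronic energy in the gas phase. Likewise, set against B3LYP-D3(BJ)/def2-SVP, PBE0-D3(BJ)/def2-SVP//B3LYP-D3(BJ)/def2-SVP raises the barrier, counted from the reactant at its lowest located minimum, by 8.6 kcal/mol, both in electronic energy in the gas phase.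

What does a surrounding solvent do? Going from the gas phase to a conductor-like polarizable continuum model of acetonitrile at B3LYP-D3(BJ)/def2-SVP, in electronic energy, moves the barrier, counted from the reactant at its lowest located minimum, by 0.8 kcal/mol, which counts as about the same. With the second model of that solvent, going from the gas phase to the SMD (solvation model based on density) continuum model of acetonitrile at B3LYP-D3(BJ)/def2-SVP, in electronic energy, moves the barrier, counted from the reactant at its lowest located minimum, by 1.0 kcal/mol, which counts as about the same. Turn now to the other solvent. Going from the gas phase to a conductor-like polarizable continuum model of toluene at B3LYP-D3(BJ)/def2-SVP, in electronic energy, moves the barrier, counted from the reactant at its lowest located minimum, by 0.6 kcal/mol, which counts as about the same. Last comes its second model: going from the gas phase to the SMD (solvation model based on density) continuum model of toluene at B3LYP-D3(BJ)/def2-SVP, in electronic energy, moves the barrier, counted from the reactant at its lowest located minimum, by 0.5 kcal/mol, which counts as about the same.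

Where does the step lead? The path ends with a 25.7 kcal/mol reaction energy in electronic energy between the minima at the two ends of the path at ωB97M-V/def2-TZVP//B3LYP-D3(BJ)/def2-SVP in the gas phase. The geometry's own method gives a 15.1 kcal/mol reaction energy in electronic energy between the minima at the two ends of the path at B3LYP-D3(BJ)/def2-SVP in the gas phase. The calculation also holds a 24.9 kcal/mol reaction energy in electronic energy between the separate, relaxed molecules of the two sides at ωB97M-V/def2-TZVP//B3LYP-D3(BJ)/def2-SVP in the gas phase. The blind forecast of 6.0 kcal/mol for the reaction energy in electronic energy between the separate, relaxed molecules of the two sides at ωB97M-V/def2-TZVP//B3LYP-D3(BJ)/def2-SVP in the gas phase lies 18.9 kcal/mol under the calculated value.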